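Start with the drawing, and look at what stands on each reacting atom: `CC(C)/[C:4](=[C:7](\C)[CH-:9][N+:1]#[C:6]C)[CH3:8]>>CC(C)[C:4](/[C:7](C)=[CH:9]\[N:1]=[CH:6]\C)=[CH2:8]`. On the left, C8 is a methyl group on C4, and H8 is one of its hydrogens. C4 also carries an isopropyl group and is double-bonded to C7, which carries a methyl group of its own. C7 is joined to C9, the carbon with the formal negative charge, and C9 is bonded to N1, which has the formal positive charge. N1 is triple-bonded to C6, and C6 bears a further methyl group. What has to change to reach the right-hand side? H8-C8 breaks and H8-C6 forms. C8-C4 rises to a double bond, C4-C7 drops to a single bond, C7-C9 rises to a double bond and N1-C6 drops to a double bond.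

As drawn, from left to right, this step is a [1,6] shift of hydrogen from a methyl group, cis to the dipole on the far carbon of the vinyl group, to the nitrile carbon of a C-vinyl nitrile ylide, giving a 2-azatriene.

The saddle point and the minima on both sides were optimised at B3LYP-D3(BJ)/def2-SVP in gas phase, and every other level you meet is a single point on those geometries. Two questions are open. How high is the barrier at each level, and what reaction energy comes with it? How far does each level stand from the geometry's own?

What follows is electronic energy at B3LYP-D3(BJ)/def2-SVP in the gas phase, with each barrier counted from the reactant at its lowest located minimum, wherever nothing else is named. The climb to the saddle point comes out as an 11.9 kcal/mol barrier at B3LYP-D3(BJ)/def2-SVP in the gas phase, in electronic energy, above the reactant at its lowest located minimum. For the whole step, the calculation gives a reaction energy of -21.9 kcal/mol at B3LYP-D3(BJ)/def2-SVP in the gas phase, in electronic energy, between the reactant and the product, each at its lowest located minimum.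

Now keep that basis set and change the rest. What does the first single point say? You get a 13.7 kcal/mol barrier at B3LYP/def2-SVP//B3LYP-D3(BJ)/def2-SVP in the gas phase, in electronic energy, above the reactant at its lowest located minimum. Alongside it stands a reaction energy of -21.5 kcal/mol at B3LYP/def2-SVP//B3LYP-D3(BJ)/def2-SVP in the gas phase, in electronic energy, between the reactant and the product, each at its lowest located minimum. Set against B3LYP-D3(BJ)/def2-SVP, B3LYP/def2-SVP//B3LYP-D3(BJ)/def2-SVP raises the barrier, counted from the reactant at its lowest located minimum, by 1.8 kcal/mol; both barriers are in electronic energy in the gas phase.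

A further level shares that basis set. There you find a 10.3 kcal/mol barrier at PBE0-D3(BJ)/def2-SVP//B3LYP-D3(BJ)/def2-SVP in the gas phase, in electronic energy, above the reactant at its lowest located minimum. With it comes a reaction energy of -21.7 kcal/mol at PBE0-D3(BJ)/def2-SVP//B3LYP-D3(BJ)/def2-SVP in the gas phase, in electronic energy, between the reactant and the product, each at its lowest located minimum. Set against B3LYP-D3(BJ)/def2-SVP, PBE0-D3(BJ)/def2-SVP//B3LYP-D3(BJ)/def2-SVP lowers the barrier, counted from the reactant at its lowest located minimum, by 1.6 kcal/mol; both barriers are in electronic energy in the gas phase.

Now change the basis set as well. Two levels share the next one. What do they give? The first of them returns a 13.2 kcal/mol barrier at ωB97X-D/6-311+G(d,p)//B3LYP-D3(BJ)/def2-SVP in the gas phase, in electronic energy, above the reactant at its lowest located minimum. Beside that stands a reaction energy of -25.8 kcal/mol at ωB97X-D/6-311+G(d,p)//B3LYP-D3(BJ)/def2-SVP in the gas phase, in electronic energy, between the reactant and the product, each at its lowest located minimum. Set against B3LYP-D3(BJ)/def2-SVP, ωB97X-D/6-311+G(d,p)//B3LYP-D3(BJ)/def2-SVP raises the barrier, counted from the reactant at its lowest located minimum, by 1.3 kcal/mol; both barriers are in electronic energy in the gas phase. The second returns a 14.8 kcal/mol barrier at M06-2X/6-311+G(d,p)//B3LYP-D3(BJ)/def2-SVP in the gas phase, in electronic energy, above the reactant at its lowest located minimum. For the whole step it has a reaction energy of -26.2 kcal/mol at M06-2X/6-311+G(d,p)//B3LYP-D3(BJ)/def2-SVP in the gas phase, in electronic energy, between the reactant and the product, each at its lowest located minimum. Set against B3LYP-D3(BJ)/def2-SVP, M06-2X/6-311+G(d,p)//B3LYP-D3(BJ)/def2-SVP raises the barrier, counted from the reactant at its lowest located minimum, by 2.9 kcal/mol; both barriers are in electronic energy in the gas phase.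

One level remains, on a third basis set. How high is the barrier there? You get a 14.4 kcal/mol barrier at ωB97M-V/def2-TZVP//B3LYP-D3(BJ)/def2-SVP in the gas phase, in electronic energy, above the reactant at its lowest located minimum. It comes paired with a reaction energy of -27.5 kcal/mol at ωB97M-V/def2-TZVP//B3LYP-D3(BJ)/def2-SVP in the gas phase, in electronic energy, between the reactant and the product, each at its lowest located minimum. Set against B3LYP-D3(BJ)/def2-SVP, ωB97M-V/def2-TZVP//B3LYP-D3(BJ)/def2-SVP raises the barrier, counted from the reactant at its lowest located minimum, by 2.5 kcal/mol; both barriers are in electronic energy in the gas phase.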